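`C1CC([CH2:10]/[CH:6]=[CH:9]\[CH:5]=[CH:11]/[CH:4]=[CH2:1])C1>>C1CC(/[CH:10]=[CH:6]/[CH:9]=[CH:5]\[CH:11]=[CH:4]/[CH3:1])C1`

`CC(C)O[CH2:10]/[CH:6]=[CH:9]\[CH:5]=[CH:11]/[CH:4]=[CH2:1]>>CC(C)O/[CH:10]=[CH:6]/[CH:9]=[CH:5]\[CH:11]=[CH:4]/[CH3:1]`

As drawn, from left to right, either reaction is a [1,7]-sigmatropic hydrogen shift.

The reacting frame is common to both: an open chain of seven carbons, running C10, C6, C9, C5, C11, C4, C1, with double bonds at C6-C9, C5-C11 and C4-C1 and a methylene end at C1. C10 is the one saturated carbon of the chain, and it carries H10. In the cyclobutyl member and the isopropoxy member alike, the H10-C10 bond breaks and the H10-C1 bond forms. In the same step, each of C10-C6, C9-C5 and C11-C4 rises to a double bond, and each of C6-C9, C5-C11 and C4-C1 drops to a single bond.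

One group separates the two members. The cyclobutyl member has a cyclobutyl group on C10, a saturated four-membered carbon ring joined through one of its ring carbons; the isopropoxy member has an isopropoxy group on C10, joined through its oxygen. The group stands directly on a reacting atom, the carbon that gives up H10. Each product is again an open chain of seven carbons with three double bonds. Its C1 end is a methyl group, and its C10 end is a doubly bonded carbon that still bears the group.

A barrier means, for both members, the height above the reactant at its lowest located minimum; at 1.0 kcal/mol or less a gap counts as too close to call; the level B3LYP-D3(BJ)/def2-SVP and the gas phase apply to every barrier here; no structure is optimised anew for the other kind of energy: geometries and harmonic frequencies are those of B3LYP-D3(BJ)/def2-SVP; for the free energies every molecule counts as an ideal gas at 1 atm and 298.15 K.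

In electronic energy the calculation gives 20.7 kcal/mol for the cyclobutyl member and 19.0 kcal/mol for the isopropoxy member: the two lie 1.7 kcal/mol apart, and the isopropoxy member has the lower barrier.

In free energy one finds a barrier of 19.9 kcal/mol for the cyclobutyl member and of 19.1 kcal/mol for the isopropoxy member; at 0.8 kcal/mol apart the two are too close to call.

The barriers move by -0.8 kcal/mol for the cyclobutyl member and by +0.1 kcal/mol for the isopropoxy member between electronic energy and free energy; the gap, the isopropoxy member's barrier less the cyclobutyl member's, goes from -1.7 kcal/mol to -0.8 kcal/mol: a move of 0.9 kcal/mol.

For the 164 pairs counted in this class, which 66 reactions make up, the sizes of the moves have these medians: 0.7 kcal/mol for a barrier, 0.3 kcal/mol for a gap; for eight of ten gaps the move is 0.7 kcal/mol or less; where the gap is called in electronic energy, in 102 pairs, the order holds in free energy in 79, turns in none and is too close to call in 23; the count takes in this pair too.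

For a further pair of this class, the gap in electronic energy carries over to free energy as it is, within 0.7 kcal/mol in eight cases of ten; a barrier by itself moves by 0.7 kcal/mol in the median, at least twice as far as a gap (0.3 kcal/mol); these numbers are on the change of the kind of energy alone, not on how true the harmonic treatment is.

With 0.9 kcal/mol, the move of this pair's gap lies beyond the allowance of 0.7 kcal/mol; the pair's order, called in electronic energy, comes too close to call in free energy.

How often such an estimate holds was counted on some computed cases of the class; for further cases it may hold less often.

With the geometries unchanged, a better level, ωB97M-V/def2-TZVP, gives electronic barriers of 26.9 kcal/mol for the cyclobutyl member and 26.1 kcal/mol for the isopropoxy member.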